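Take the ring of atoms in which the bonds change, and read it off the reaction as drawn: `Br/[CH:8]=[CH:6]/[CH:5]=[CH2:9].COC(=O)C[CH:1]=[O:7]>>COC(=O)C[C@@H:1]1[CH2:9][CH:5]=[CH:6][C@H:8](Br)[O:7]1`. Walk round it with your finger: C9, C5, C6, C8, O7, C1. At the saddle point these six reacting atoms form the ring, and the shape there is endo. What happens along that ring? C9-C1 forms, and C8-O7 forms. C1-O7 drops to a single bond, C9-C5 and C6-C8 each drop to a single bond, and C5-C6 rises to a double bond. Where do the substituents stand? The bromine sits on C8, and the ester side chain sits on C1. The step drawn here, read from left to right, is a hetero-Diels-Alder reaction of a diene with a heterodienophile.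

Now for the energies of this one step. The saddle point and the minima on both sides were optimised at B3LYP-D3(BJ)/def2-SVP, and every other level you meet here is a single point on those geometries. Two questions stand open. How high is the barrier at each level? And how far does each level stand from the geometry's own? Here the level is B3LYP-D3(BJ)/def2-SVP in the gas phase, energies are told in electronic energy and a barrier is measured from the separated molecules, save where something else is named.

Start with the barrier. The geometry's own level gives a 17.4 kcal/mol barrier at B3LYP-D3(BJ)/def2-SVP in the gas phase, in electronic energy, above the separated molecules. One single point keeps the basis set and leaves off the dispersion term, and there you find a 27.7 kcal/mol barrier at B3LYP/def2-SVP//B3LYP-D3(BJ)/def2-SVP in the gas phase, in electronic energy, above the separated molecules. A second single point on that basis set yields a 21.3 kcal/mol barrier at ωB97X-D/def2-SVP//B3LYP-D3(BJ)/def2-SVP in the gas phase, in electronic energy, above the separated molecules. Now change the basis set as well, and the calculation arrives at a 24.4 kcal/mol barrier at M06-2X/def2-TZVP//B3LYP-D3(BJ)/def2-SVP in the gas phase, in electronic energy, above the separated molecules. The next level on that basis set brings a 19.1 kcal/mol barrier at PBE0-D3(BJ)/def2-TZVP//B3LYP-D3(BJ)/def2-SVP in the gas phase, in electronic energy, above the separated molecules. The remaining one comes out with a 23.6 kcal/mol barrier at ωB97M-V/def2-TZVP//B3LYP-D3(BJ)/def2-SVP in the gas phase, in electronic energy, above the separated molecules.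

What about the step as a whole? Take the levels in the same order, and you begin with a reaction energy of -33.9 kcal/mol at B3LYP-D3(BJ)/def2-SVP in the gas phase, in electronic energy, between the separate, relaxed molecules of the two sides. Next you have a reaction energy of -24.5 kcal/mol at B3LYP/def2-SVP//B3LYP-D3(BJ)/def2-SVP in the gas phase, in electronic energy, between the separate, relaxed molecules of the two sides. The third level gives you a reaction energy of -37.0 kcal/mol at ωB97X-D/def2-SVP//B3LYP-D3(BJ)/def2-SVP in the gas phase, in electronic energy, between the separate, relaxed molecules of the two sides. Then comes a reaction energy of -32.5 kcal/mol at M06-2X/def2-TZVP//B3LYP-D3(BJ)/def2-SVP in the gas phase, in electronic energy, between the separate, relaxed molecules of the two sides. After it stands a reaction energy of -34.9 kcal/mol at PBE0-D3(BJ)/def2-TZVP//B3LYP-D3(BJ)/def2-SVP in the gas phase, in electronic energy, between the separate, relaxed molecules of the two sides. The list closes with a reaction energy of -32.3 kcal/mol at ωB97M-V/def2-TZVP//B3LYP-D3(BJ)/def2-SVP in the gas phase, in electronic energy, between the separate, relaxed molecules of the two sides.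

So how far does each barrier lie from the geometry's own level? Begin with the dispersion term: at B3LYP-D3(BJ)/def2-SVP, in electronic energy, the D3(BJ) dispersion term lowers the barrier, counted from the separated molecules, by 10.3 kcal/mol. Stay on the same basis set for the next comparison: in electronic energy in the gas phase, the change from B3LYP-D3(BJ)/def2-SVP to ωB97X-D/def2-SVP//B3LYP-D3(BJ)/def2-SVP raises the barrier, counted from the separated molecules, by 3.9 kcal/mol. Then take the three levels on the other basis set, one at a time. For the first of them, in electronic energy in the gas phase, the change from B3LYP-D3(BJ)/def2-SVP to M06-2X/def2-TZVP//B3LYP-D3(BJ)/def2-SVP raises the barrier, counted from the separated molecules, by 7.0 kcal/mol. For the second, in electronic energy in the gas phase, the change from B3LYP-D3(BJ)/def2-SVP to PBE0-D3(BJ)/def2-TZVP//B3LYP-D3(BJ)/def2-SVP raises the barrier, counted from the separated molecules, by 1.7 kcal/mol. And for the third, in electronic energy in the gas phase, the change from B3LYP-D3(BJ)/def2-SVP to ωB97M-V/def2-TZVP//B3LYP-D3(BJ)/def2-SVP raises the barrier, counted from the separated molecules, by 6.2 kcal/mol.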